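Question: for the step `O=C(C(F)(F)F)[c:2]1nc[cH:7][n:6][n:8]1.CC(C)C[C:4]#[CH:3]>>CC(C)C[c:4]1[cH:7]cn[c:2](C(=O)C(F)(F)F)[cH:3]1.[N:6]#[N:8]`, how high is the barrier at each of five levels of theory, and what is the reaction energy at each?

Answer: two carbon-carbon bonds have to be made, C2-C3 and C7-C4, and two ring bonds have to be broken, C2-N8 and N6-C7. In the triazine ring as drawn, C2 carries the trifluoroacetyl group and C7 carries a hydrogen. In the alkyne, C3 is the terminal carbon and C4 carries the isobutyl group. N6 and N8 end up in dinitrogen. The product ring has six atoms, one of them nitrogen, and there C2 still bears the trifluoroacetyl group and C4 the isobutyl group. The step drawn here, read from left to right, is a Diels-Alder reaction of a triazine or pyridazine with an alkyne in which dinitrogen leaves in the same kinetic step. From the saddle point the path followed at this level leads down to the aromatic ring and dinitrogen and passes the bicyclic adduct's geometry without stopping at a minimum.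

Two questions stay open. What does a change of level do to the height of this saddle point? And what value does the barrier take at each level? The saddle point and the minima on both sides were optimised at B3LYP-D3(BJ)/def2-SVP, and every other level here is a single point on those geometries. Throughout, energies are given in electronic energy at B3LYP-D3(BJ)/def2-SVP in the gas phase and a barrier is counted from the separated molecules, unless something else is named.

The first change touches the basis set alone, and in electronic energy in the gas phase, the change from B3LYP-D3(BJ)/def2-SVP to B3LYP-D3(BJ)/def2-TZVP//B3LYP-D3(BJ)/def2-SVP raises the barrier, counted from the separated molecules, by 2.6 kcal/mol. The second change touches the method alone, and in electronic energy in the gas phase, the change from B3LYP-D3(BJ)/def2-SVP to PBE0-D3(BJ)/def2-SVP//B3LYP-D3(BJ)/def2-SVP lowers the barrier, counted from the separated molecules, by 3.2 kcal/mol. In the third, method and basis set both change, and in electronic energy in the gas phase, the change from B3LYP-D3(BJ)/def2-SVP to M06-2X/6-31G(d)//B3LYP-D3(BJ)/def2-SVP raises the barrier, counted from the separated molecules, by 1.1 kcal/mol. The fourth also changes both, and in electronic energy in the gas phase, the change from B3LYP-D3(BJ)/def2-SVP to ωB97M-V/def2-TZVP//B3LYP-D3(BJ)/def2-SVP raises the barrier, counted from the separated molecules, by 3.4 kcal/mol.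

What, then, are the barriers themselves? The calculation starts from a 16.7 kcal/mol barrier above the separated molecules, in electronic energy at B3LYP-D3(BJ)/def2-SVP in the gas phase. The change of basis set gives a 19.3 kcal/mol barrier above the separated molecules, in electronic energy at B3LYP-D3(BJ)/def2-TZVP//B3LYP-D3(BJ)/def2-SVP in the gas phase. The change of method yields a 13.5 kcal/mol barrier above the separated molecules, in electronic energy at PBE0-D3(BJ)/def2-SVP//B3LYP-D3(BJ)/def2-SVP in the gas phase. The third single point comes out with a 17.8 kcal/mol barrier above the separated molecules, in electronic energy at M06-2X/6-31G(d)//B3LYP-D3(BJ)/def2-SVP in the gas phase. The fourth brings a 20.1 kcal/mol barrier above the separated molecules, in electronic energy at ωB97M-V/def2-TZVP//B3LYP-D3(BJ)/def2-SVP in the gas phase.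

What is the energy difference between the two sides of the step? On the optimised structures, the calculation arrives at a reaction energy of -106.9 kcal/mol between the separate, relaxed molecules of the two sides, in electronic energy at B3LYP-D3(BJ)/def2-SVP in the gas phase. The change of basis set gives a reaction energy of -106.4 kcal/mol between the separate, relaxed molecules of the two sides, in electronic energy at B3LYP-D3(BJ)/def2-TZVP//B3LYP-D3(BJ)/def2-SVP in the gas phase. The change of method yields a reaction energy of -108.5 kcal/mol between the separate, relaxed molecules of the two sides, in electronic energy at PBE0-D3(BJ)/def2-SVP//B3LYP-D3(BJ)/def2-SVP in the gas phase. The third single point comes out with a reaction energy of -108.1 kcal/mol between the separate, relaxed molecules of the two sides, in electronic energy at M06-2X/6-31G(d)//B3LYP-D3(BJ)/def2-SVP in the gas phase. The fourth brings a reaction energy of -108.5 kcal/mol between the separate, relaxed molecules of the two sides, in electronic energy at ωB97M-V/def2-TZVP//B3LYP-D3(BJ)/def2-SVP in the gas phase.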